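Start with what is on the page. The nitrone `CC[N+:4](=[CH2:3])[O-:8]` has an ethyl group on the nitrogen N4, with a bare methylene carbon, C3, and the oxygen O8 as its two reacting ends. The alkene `C[C:6]([N+](=O)[O-])=[CH2:1]` has a double bond between a bare methylene carbon, C1, and C6, and C6 carries both a methyl group and a nitro group.

Two new bonds must form to close a ring of five atoms, and the ends can pair in two ways. With C3 on the substituted carbon, C3-C6 and O8-C1 form, as in `CC[N+:4](=[CH2:3])[O-:8].C[C:6]([N+](=O)[O-])=[CH2:1]>>CC[N:4]1[CH2:3][C@:6](C)([N+](=O)[O-])[CH2:1][O:8]1`. With the oxygen on the substituted carbon, C3-C1 and O8-C6 form, as in `CC[N+:4](=[CH2:3])[O-:8].C[C:6]([N+](=O)[O-])=[CH2:1]>>CC[N:4]1[CH2:3][CH2:1][C@:6](C)([N+](=O)[O-])[O:8]1`. In the first pairing, C3-N4 and C6-C1 each drop to a single bond. Each pairing comes as an endo and an exo path, four paths by name. The exo substituted carbon at carbon path leads to `CCN1C[C@](C)([N+](=O)[O-])CO1` and the endo substituted carbon at carbon path to `CCN1C[C@@](C)([N+](=O)[O-])CO1`. The endo substituted carbon at oxygen path leads to `CCN1CC[C@](C)([N+](=O)[O-])O1` and the exo substituted carbon at oxygen path to `CCN1CC[C@@](C)([N+](=O)[O-])O1`. Within each pairing the endo and exo products are drawn as mirror images, but the hand drawn is arbitrary, since each path gives both enantiomers.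

From these structures the forecaster reasoned that the nitro group would leave the alkene short of electrons. The forecaster reasoned that the empty orbital of the alkene would be concentrated on C1, and that the nucleophilic end of the nitrone would pair best with that carbon. The forecaster argued that the nitro group could take up negative charge building at C6. The forecaster expected that paths joining C3 to C6 and O8 to C1 would lie below paths joining O8 to C6. The forecaster thought that exo should lie below endo because it would keep the nitro and methyl groups away from the ethyl group, a mistaken premise, since nitro and methyl both sit on C6 and one is endo whenever the other is exo. The forecaster expected that the barriers would run from exo at carbon through endo at carbon and exo at oxygen to endo at oxygen.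

Barriers are counted from the separated molecules; unless something else is named they are given in electronic energy, in the gas phase, at ωB97M-V/def2-TZVP//B3LYP-D3(BJ)/def2-SVP. Concerning the order of the four barriers, the blind forecast that the barriers would rise in the order the exo substituted carbon at carbon path, the endo substituted carbon at carbon path, the exo substituted carbon at oxygen path and the endo substituted carbon at oxygen path does not hold: in rising order of the barrier in electronic energy above the separated molecules at ωB97M-V/def2-TZVP//B3LYP-D3(BJ)/def2-SVP in the gas phase: the endo substituted carbon at oxygen path, 5.9 kcal/mol, and the endo substituted carbon at carbon path, 6.0 kcal/mol, about the same; the exo substituted carbon at carbon path, 8.1 kcal/mol, and the exo substituted carbon at oxygen path, 8.3 kcal/mol, about the same.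

Take the two endo paths. The barrier in electronic energy above the separated molecules at ωB97M-V/def2-TZVP//B3LYP-D3(BJ)/def2-SVP in the gas phase of the endo substituted carbon at carbon path and that of the endo substituted carbon at oxygen path lie 0.1 kcal/mol apart, which counts as about the same, and the endo substituted carbon at oxygen path and the endo substituted carbon at carbon path lie too close to name a winner. Now the exo paths, each set beside the endo path at oxygen. The barrier in electronic energy above the separated molecules at ωB97M-V/def2-TZVP//B3LYP-D3(BJ)/def2-SVP in the gas phase of the exo substituted carbon at carbon path lies 2.2 kcal/mol above that of the endo substituted carbon at oxygen path. The barrier in electronic energy above the separated molecules at ωB97M-V/def2-TZVP//B3LYP-D3(BJ)/def2-SVP in the gas phase of the exo substituted carbon at oxygen path lies 2.4 kcal/mol above that of the endo substituted carbon at oxygen path. Over all four paths the calculation finds a range of 2.4 kcal/mol between the lowest and the highest value of the barrier in electronic energy above the separated molecules at ωB97M-V/def2-TZVP//B3LYP-D3(BJ)/def2-SVP in the gas phase in the series.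

Now the transition states, each with its reacting atoms in a ring of five. By bond order is meant the Wiberg bond order in the IAO basis, at B3LYP-D3(BJ)/def2-SVP. C3-C1 has made 46% of its change in bond order at the transition state of the endo substituted carbon at oxygen path, while O8-C6 has made 22% of its change in bond order. C3-C1 is further along than O8-C6 at the transition state of the endo substituted carbon at oxygen path, and the transition state of the endo substituted carbon at oxygen path is early. The exo partner in the oxygen pairing makes the same two bonds. C3-C1 has made 45% of its change in bond order at the transition state of the exo substituted carbon at oxygen path, while O8-C6 has made 24% of its change in bond order. At the transition state of the exo substituted carbon at oxygen path, O8-C6 is less advanced than C3-C1, and the transition state of the exo substituted carbon at oxygen path is early.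

The carbon pairing makes C3-C6 and O8-C1. C3-C6 has made 34% of its change in bond order at the transition state of the endo substituted carbon at carbon path, while O8-C1 has made 48% of its change in bond order. With these bonds, the transition state of the endo substituted carbon at carbon path is central. C3-C6 has made 33% of its change in bond order at the transition state of the exo substituted carbon at carbon path, while O8-C1 has made 47% of its change in bond order. For the exo case, the transition state of the exo substituted carbon at carbon path is central.

How evenly do the two new bonds form on each path? In rising order of the synchronicity at the transition state: the endo substituted carbon at oxygen path, 0.64; the exo substituted carbon at oxygen path, 0.70; the endo substituted carbon at carbon path, 0.82, and the exo substituted carbon at carbon path, 0.83, about the same.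

Last come the products themselves. In rising order of the reaction energy in electronic energy between the separate, relaxed molecules of the two sides at ωB97M-V/def2-TZVP//B3LYP-D3(BJ)/def2-SVP in the gas phase: the endo substituted carbon at oxygen path, -39.6 kcal/mol, and the exo substituted carbon at oxygen path, -39.6 kcal/mol, about the same; the exo substituted carbon at carbon path, -33.7 kcal/mol, and the endo substituted carbon at carbon path, -33.6 kcal/mol, about the same. The small gap between the mirror-image products of the carbon pairing can only come from the conformers computed.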